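`C[Si](C)(C)C/C=[C:3]1\[CH2:4][C:7](=O)[O:1]1`

C4-C7 and O1-C3 have to break, while C4-C3 and C7-O1 each rise to a double bond, in the reaction `C[Si](C)(C)C/C=[C:3]1\[CH2:4][C:7](=O)[O:1]1>>C[Si](C)(C)CC=[C:3]=[CH2:4].O=[C:7]=[O:1]`.

As drawn, from left to right, this step is a loss of carbon dioxide from a 4-alkylidene beta-lactone to an allene.

What does the reactant look like around these atoms? The molecule `C[Si](C)(C)C/C=[C:3]1\[CH2:4][C:7](=O)[O:1]1` holds a four-membered ring of C3, C4, C7 and O1. C4 is a methylene carbon between C3 and C7. C7 is the carbonyl carbon, with a carbonyl oxygen outside the ring, and O1 is the ring oxygen that links C7 to C3.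

What sits at C3? Beyond its two ring bonds, C3 has a double bond outside the ring to an unlabelled carbon. That carbon bears one hydrogen and a trimethylsilylmethyl group, a methylene carbon joined to a silicon with three methyl groups. None of the bonds in this side chain stands among the bonds that change.

What do the two breaking bonds do to the ring? C4-C7 and O1-C3 are opposite sides of the four-membered ring. Losing both divides the ring into two fragments: one holds C3 and C4, and the other holds C7, O1 and the carbonyl oxygen.

What is new in the products? In the allene `[CH2:4]=[C:3]=CC[Si](C)(C)C`, C3 bears two double bonds, one to the carbon with the side chain and one to C4, now a terminal methylene carbon. In `O=[C:7]=[O:1]`, C7 bears two double bonds, one to O1 and one to the former carbonyl oxygen.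

Barriers from the reactant at its lowest located minimum, in electronic energy, in the gas phase, on geometries optimised at B3LYP-D3(BJ)/def2-SVP.

From B3LYP-D3(BJ)/def2-SVP to B3LYP-D3(BJ)/def2-TZVP this step's barrier goes from 46.5 kcal/mol to 42.4 kcal/mol: by -4.1 kcal/mol.

Of its class 39 steps are computed alike: for them that move has a median of -3.7 kcal/mol, and eight of ten lie between -4.1 kcal/mol and -3.1 kcal/mol: this step lies at the lower edge of that span.

For a next step of this class computed alike: add the class's median to the barrier at B3LYP-D3(BJ)/def2-SVP and allow for 0.6 kcal/mol: in eight of ten or more of these steps the sum lay that near the barrier at B3LYP-D3(BJ)/def2-TZVP.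

This step's own sum, 42.8 kcal/mol, misses its barrier at B3LYP-D3(BJ)/def2-TZVP by 0.4 kcal/mol: within the allowance; with nothing added the two barriers lie 4.1 kcal/mol apart; this step is itself among the 39 steps counted. This step's barrier is better taken from ωB97M-V/def2-TZVP, which on the same geometries gives 49.7 kcal/mol.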